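In `CC[N:5]=[N+:7]=[N-:8].N#C[C:2](C#N)=[CH2:1]>>CC[N:5]1[N:7]=[N:8][CH2:1][C:2]1(C#N)C#N`, two bonds have to be made, N5-C2 and N8-C1, and none is drawn as breaking. The drawing also shows C2-C1 dropping to a single bond, and N5-N7 dropping to a single bond. As drawn, from left to right, this step is a 1,3-dipolar cycloaddition of an azide to an alkene.

Reading the structures, N5 carries the ethyl group, C2 carries both cyano groups, and C1 is the methylene end of the double bond. N7 stands between N5 and N8 in the chain of three nitrogens, so the new bonds join the two ends of that chain to the two carbons of the double bond. At the saddle point the reacting atoms form a ring of five atoms: N5, N7, N8, C1 and C2. That saddle point and the minima on both sides were optimised at B3LYP-D3(BJ)/def2-SVP in the gas phase; each further level discussed here is a single point on those structures.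

This case leaves several questions to settle. How high is the barrier at the level of the geometry? What does each further level give for this saddle point? What reaction energy belongs to each level? How large is each shift against the level of the geometry? Which level stands closest to the truth lies outside what this one case can show.

For what follows, unless something else is named, barriers are counted from the separated molecules and given in electronic energy, in the gas phase, at B3LYP-D3(BJ)/def2-SVP. The optimised saddle point comes out with a barrier of 9.8 kcal/mol at B3LYP-D3(BJ)/def2-SVP in the gas phase, in electronic energy, above the separated molecules. The opening single point on these structures returns a barrier of 9.1 kcal/mol at B3LYP-D3(BJ)/6-31G(d)//B3LYP-D3(BJ)/def2-SVP in the gas phase, in electronic energy, above the separated molecules. Staying with that basis set, the next level yields a barrier of 12.9 kcal/mol at M06-2X/6-31G(d)//B3LYP-D3(BJ)/def2-SVP in the gas phase, in electronic energy, above the separated molecules. The series closes on the basis set of the geometry, with a barrier of 13.2 kcal/mol at ωB97X-D/def2-SVP//B3LYP-D3(BJ)/def2-SVP in the gas phase, in electronic energy, above the separated molecules.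

Now the energy of the whole step, from the two reactants to the ring of the product. The level of the geometry assigns it a -19.7 kcal/mol reaction energy at B3LYP-D3(BJ)/def2-SVP in the gas phase, in electronic energy, between the separate, relaxed molecules of the two sides. The opening single point returns a -21.0 kcal/mol reaction energy at B3LYP-D3(BJ)/6-31G(d)//B3LYP-D3(BJ)/def2-SVP in the gas phase, in electronic energy, between the separate, relaxed molecules of the two sides. Next stands a -27.2 kcal/mol reaction energy at M06-2X/6-31G(d)//B3LYP-D3(BJ)/def2-SVP in the gas phase, in electronic energy, between the separate, relaxed molecules of the two sides. The series closes with a -26.6 kcal/mol reaction energy at ωB97X-D/def2-SVP//B3LYP-D3(BJ)/def2-SVP in the gas phase, in electronic energy, between the separate, relaxed molecules of the two sides.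

That leaves the shifts of the barrier, level by level. Taking the levels in the same order, with B3LYP-D3(BJ)/def2-SVP as the reference, B3LYP-D3(BJ)/6-31G(d)//B3LYP-D3(BJ)/def2-SVP moves the barrier, counted from the separated molecules, by no more than 0.7 kcal/mol, in electronic energy in the gas phase: the two values count as about the same. Next, with B3LYP-D3(BJ)/def2-SVP as the reference, M06-2X/6-31G(d)//B3LYP-D3(BJ)/def2-SVP gives a barrier, counted from the separated molecules, that is 3.1 kcal/mol higher, in electronic energy in the gas phase. Finally, with B3LYP-D3(BJ)/def2-SVP as the reference, ωB97X-D/def2-SVP//B3LYP-D3(BJ)/def2-SVP gives a barrier, counted from the separated molecules, that is 3.4 kcal/mol higher, in electronic energy in the gas phase.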